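`CS/[CH:7]=[CH:5]/[CH:6]=[CH2:2].O=C(C(F)(F)F)[CH:9]=[CH2:8]`

C2-C9 and C7-C8 are the two bonds to make in `CS/[CH:7]=[CH:5]/[CH:6]=[CH2:2].O=C(C(F)(F)F)[CH:9]=[CH2:8]>>CS[C@H:7]1[CH:5]=[CH:6][CH2:2][C@@H:9](C(=O)C(F)(F)F)[CH2:8]1`. The step drawn here, read from left to right, is a Diels-Alder reaction. The four remaining changes are changes of bond order between carbons that stay joined.

The diene, `[CH2:2]=[CH:6]/[CH:5]=[CH:7]/SC`, is an open chain of four carbons, running C2, C6, C5, C7, with double bonds at C2-C6 and C5-C7 and a single bond at C6-C5. C2 is a plain methylene end. C7, at the other end, carries one hydrogen and a methylthio group, attached through sulfur, and the C5-C7 double bond is drawn trans. The other molecule, `[CH2:8]=[CH:9]C(=O)C(F)(F)F`, is a ketone: its carbonyl carbon holds a trifluoromethyl group on one side and a vinyl group on the other. In that vinyl group C8 is the methylene end, and C9, bonded to the carbonyl carbon, carries one hydrogen.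

The pairing is set by the labels: the methylene end C2 joins C9, the carbon bearing the ketone, and C7, the carbon bearing sulfur, joins the methylene end C8. In the same step C2-C6, C5-C7 and C9-C8 each drop to a single bond, and C6-C5 rises to a double bond. The transition state in the calculation is endo, with the diene s-cis, and its reacting atoms form a ring of six atoms.

The product, `CS[C@H:7]1[CH:5]=[CH:6][CH2:2][C@@H:9](C(=O)C(F)(F)F)[CH2:8]1`, has a new six-membered carbon ring with its one double bond at C6-C5. C7 now bears the methylthio group and C9 the trifluoromethyl ketone group, with the methylene C8 between them, and both are stereocentres with a defined configuration as drawn.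

Electronic energies in the gas phase, barriers from the separated molecules; both levels on geometries from B3LYP-D3(BJ)/def2-SVP. This step's barrier is 5.8 kcal/mol at B3LYP-D3(BJ)/def2-SVP and 12.8 kcal/mol at ωB97M-V/def2-TZVP: it moves by +7.0 kcal/mol. Its class, 3,831 steps computed alike, has a median of +6.7 kcal/mol for that change, with eight of ten from +4.2 kcal/mol to +8.0 kcal/mol: this step lies inside that span. What to allow for on a next step of this class computed alike: 2.5 kcal/mol around the barrier at B3LYP-D3(BJ)/def2-SVP with the class's median added, as in eight of ten or more of these steps. For this step the sum is 12.5 kcal/mol and the barrier at ωB97M-V/def2-TZVP 12.8 kcal/mol: 0.3 kcal/mol apart, within the allowance.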